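`CC/[N:5]=[C:2](\C)[N:1](C1CC1)[C:8](C)=O>>CC[N:5](/[C:2](C)=[N:1]/C1CC1)[C:8](C)=O`

`CC/[N:5]=[C:2](\C)[N:1](C(F)F)[C:8](C)=O>>CC[N:5](/[C:2](C)=[N:1]/C(F)F)[C:8](C)=O`

One class holds both reactions shown: taken from left to right as drawn, either one is a 1,3-shift of an acyl group between the two nitrogens of an amidine.

Both reactions share one frame: C2 carries a methyl group and is bonded to N1 and N5, N5 carries an ethyl group, and C8 is the carbonyl carbon of an acetyl group. On the left-hand side of each reaction I see an amidine with the acetyl group on N1, and N5 holds the ethyl group and C2 and nothing else. On the right-hand side I see an isomer of that amidine, with the acetyl group on N5, beside the ethyl group. Reading the bonds off the two sides, C8-N5 is a new bond on the right-hand side and C8-N1 is gone. N1-C2 rises to a double bond, and C2-N5 drops to a single bond. The one group that differs between the two reactions is the one on N1. In the cyclopropyl member it is a three-membered carbon ring, bonded through one ring carbon; in the difluoromethyl member it is a single carbon bearing two fluorines and one hydrogen. On both sides that group sits directly on N1, an atom whose bonds change, and on the left-hand side N1 also holds C8.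

Structures are not part of the comparison: reactants and products are those optimised at B3LYP-D3(BJ)/def2-SVP for both levels; for both members the reaction energy is taken between the reactant and the product, each at its lowest located minimum, right-hand side less left-hand side; reaction energies are ranked with their signs, the more negative being the lower, and not ranked at 1.0 kcal/mol or less apart; what is compared throughout is the electronic reaction energy in the gas phase.

The cyclopropyl member has a reaction energy of -2.7 kcal/mol at M06-2X/def2-TZVP, the difluoromethyl member one of -4.2 kcal/mol: a difference of 1.5 kcal/mol, and the difluoromethyl member lies lower.

At ωB97M-V/def2-TZVP the reaction energy of the cyclopropyl member is -2.0 kcal/mol and that of the difluoromethyl member -4.0 kcal/mol: a difference of 2.0 kcal/mol, and the difluoromethyl member lies lower.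

Run the difluoromethyl member's reaction forwards and the cyclopropyl member's backwards, on paper: the energy of that exchange is the difluoromethyl member's reaction energy less the cyclopropyl member's.

Between M06-2X/def2-TZVP and ωB97M-V/def2-TZVP the shifts in reaction energy are +0.7 kcal/mol for the cyclopropyl member, +0.2 kcal/mol for the difluoromethyl member; the difference reads -1.5 kcal/mol at M06-2X/def2-TZVP and -2.0 kcal/mol at ωB97M-V/def2-TZVP and so changes by 0.5 kcal/mol.

Within the class (71 counted pairs from 64 reactions), the median sizes are 0.4 kcal/mol for the shift of a reaction energy and 0.4 kcal/mol for the change of a difference; in eight pairs out of ten the change stays at 1.0 kcal/mol or less; of 38 pairs with a lower member at M06-2X/def2-TZVP, that member is still the lower at ωB97M-V/def2-TZVP in 32, the other one in none, and the call is too close in 6; this pair was itself counted.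

In the case of one more pair from this class, take the difference as it stands at M06-2X/def2-TZVP and use that value at ωB97M-V/def2-TZVP: eight pairs out of ten stay within 1.0 kcal/mol; the ranking is kept in 32 of 38 ranked pairs; single reaction energies are shifted no more than differences in this class: 0.4 kcal/mol against 0.4 kcal/mol in the median; the counts compare one setting with the other and give no verdict on either level.

The rule, applied to this pair, misses by 0.5 kcal/mol, within the 1.0 kcal/mol allowed; the difluoromethyl member stays the lower member, at M06-2X/def2-TZVP and at ωB97M-V/def2-TZVP.

How often such an estimate holds was counted on some computed cases of the class; for further cases it may hold less often.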